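A: Look at `COc1cccc(-c2cccc[c:7]2[N+:3]#[C-:8])c1>>COc1cccc(-c2cccc[c:7]2[C:8]#[N:3])c1` and start at C7, a ring carbon that carries the isocyano group through N3, with C8 as the outer atom of that group.

B: What stands next to C7?

A: On one side a ring carbon with a hydrogen, on the other the ring carbon that holds the second aryl ring. That ring bears a methoxy group, meta to the link between the two rings.

B: And the charges as drawn?

A: N3 carries a formal plus and C8 a formal minus. On the right of the arrow neither atom carries a formal charge, and C8 is the atom attached to the ring.

B: So which bonds have to change?

A: C7-C8 forms and C7-N3 breaks. The group is attached through N3 on the left and through C8 on the right, so it turns end for end on the same ring carbon.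

B: Does the triple bond between N3 and C8 stay?

A: Yes, it is drawn as a triple bond on both sides. N3 ends as the terminal atom of the cyano group, bonded to C8 alone.

B: Do the atoms on the two sides of the arrow differ?

A: They are the same atoms, so reactant and product are isomers. The methoxy group, the second ring and the four hydrogens on the ring that holds C7 appear unchanged on the right.

B: So the whole change sits at one ring carbon and the two atoms of the group?

A: That is what the drawing gives: three atoms, and two bonds that change among them.

B: What does the calculation give for that swap?

A: Energies are electronic, at B3LYP-D3(BJ)/def2-SVP; the barrier is counted from the minimum at the reactant end of the path; each number in a solvent rests on single points at the gas-phase geometries and is set against the gas phase; 0.5 kcal/mol or less counts as about the same. The calculation finds a barrier of 42.6 kcal/mol in the gas phase for this step.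

B: For acetonitrile, the conductor-like model raises the barrier by 0.3 kcal/mol; SMD lowers it by 0.1 kcal/mol: both count as about the same as in the gas phase.

A: For toluene, the conductor-like model raises the barrier by 0.2 kcal/mol; SMD raises it by 0.1 kcal/mol: both count as about the same as in the gas phase.

B: Between the two solvents in the conductor-like model the barrier differs by 0.1 kcal/mol, which counts as about the same.

A: By charge is meant the IAO charge.

B: The labelled atoms are C7, the ring carbon, and N3 and C8 of the isocyano group; at them C7-C8 forms and C7-N3 breaks.

A: The labelled atoms bear about as much charge, whatever its sign, at the transition state as at the reactant end of the path.

B: In every 100 steps computed alike whose labelled atoms bear about as much charge, signs aside, at the transition state, acetonitrile in the conductor-like model lowers the barrier in 51, raises it in 16 and leaves it about the same in 33: this step belongs to the 33 with about the same barrier; in SMD acetonitrile leaves this step's barrier about the same.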